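In `C[C:9](C)=[CH2:6].FC(F)(F)[C:4](=[O:8])[O:10][OH:5]>>C[C:9]1(C)[CH2:6][O:5]1.FC(F)(F)[C:4]([OH:8])=[O:10]` the bonds to make are C6-O5, C9-O5 and H5-O8, and the bonds to break are O5-H5 and O5-O10.

What do these changes do to each molecule? The alkene `[CH2:6]=[C:9](C)C` carries two methyl groups on C9 and has a methylene end at C6. The peracid `[O:8]=[C:4]([O:10][OH:5])C(F)(F)F` has a chain running from C4 through O10 to O5, with H5 on O5 and a trifluoromethyl group on C4. O5 leaves this chain and bonds to both alkene carbons, and C6-C9 drops to a single bond. The product `C[C:9]1(C)[CH2:6][O:5]1` holds a three-membered ring of C6, C9 and O5.

What remains of the peracid? H5 ends up on O8, C4-O8 drops to a single bond, and O10-C4 rises to a double bond. The acid `O=C(O)C(F)(F)F` is the second product.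

The step drawn here, read from left to right, is an epoxidation of an alkene by a peracid (the Prilezhaev reaction).

Where does the geometry of the saddle point come from? It was optimised at B3LYP-D3(BJ)/def2-SVP, and so were the minima on both sides of it. Every other level here is a single point on those geometries.

Two things are open. What does each of the other three levels do to the barrier of this saddle point? And how high is the barrier at each level? The level is B3LYP-D3(BJ)/def2-SVP in the gas phase and the energies are given in electronic energy, unless something else is named; a barrier is counted from the separated molecules.

Take the shifts in turn, beginning with the level where only the basis set changes. Going from B3LYP-D3(BJ)/def2-SVP to B3LYP-D3(BJ)/6-31G(d)//B3LYP-D3(BJ)/def2-SVP, in electronic energy in the gas phase, lowers the barrier, counted from the separated molecules, by 1.8 kcal/mol.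

The next level changes both the functional and the basis set. Going from B3LYP-D3(BJ)/def2-SVP to M06-2X/6-31G(d)//B3LYP-D3(BJ)/def2-SVP, in electronic energy in the gas phase, raises the barrier, counted from the separated molecules, by 11.8 kcal/mol.

The third level keeps the basis set of the optimisation and changes the functional. Going from B3LYP-D3(BJ)/def2-SVP to ωB97X-D/def2-SVP//B3LYP-D3(BJ)/def2-SVP, in electronic energy in the gas phase, raises the barrier, counted from the separated molecules, by 9.2 kcal/mol.

That settles the shifts, and the barriers themselves come in the same order, with the level of the optimisation at the head. The calculation gives a barrier of 4.7 kcal/mol in electronic energy above the separated molecules at B3LYP-D3(BJ)/def2-SVP in the gas phase. The level with the changed basis set brings a barrier of 2.9 kcal/mol in electronic energy above the separated molecules at B3LYP-D3(BJ)/6-31G(d)//B3LYP-D3(BJ)/def2-SVP in the gas phase. Next stands a barrier of 16.4 kcal/mol in electronic energy above the separated molecules at M06-2X/6-31G(d)//B3LYP-D3(BJ)/def2-SVP in the gas phase. The remaining level brings a barrier of 13.8 kcal/mol in electronic energy above the separated molecules at ωB97X-D/def2-SVP//B3LYP-D3(BJ)/def2-SVP in the gas phase.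

One question is left, and it concerns the two ends of the step: what energy separates the starting molecules from the products at each level? Computed at the level of the optimisation, the step has a reaction energy of -52.6 kcal/mol in electronic energy between the separate, relaxed molecules of the two sides at B3LYP-D3(BJ)/def2-SVP in the gas phase. The level with the changed basis set brings a reaction energy of -50.6 kcal/mol in electronic energy between the separate, relaxed molecules of the two sides at B3LYP-D3(BJ)/6-31G(d)//B3LYP-D3(BJ)/def2-SVP in the gas phase. Next stands a reaction energy of -58.4 kcal/mol in electronic energy between the separate, relaxed molecules of the two sides at M06-2X/6-31G(d)//B3LYP-D3(BJ)/def2-SVP in the gas phase. The remaining level brings a reaction energy of -58.4 kcal/mol in electronic energy between the separate, relaxed molecules of the two sides at ωB97X-D/def2-SVP//B3LYP-D3(BJ)/def2-SVP in the gas phase.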